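In `Clc1ccc(/[CH:5]=[CH:4]/[CH2:1][O:9][C:3]#[N:7])cc1` the cyanate group hangs by its oxygen O9 on the methylene carbon C1, and C1 is joined through C4 to C5, the alkene carbon that bears the para-chlorophenyl ring. The nitrogen N7 is the free end of the cyanate group. To reach `Clc1ccc([C@@H:5]([N:7]=[C:3]=[O:9])[CH:4]=[CH2:1])cc1`, N7-C5 forms and O9-C1 breaks. C1-C4 and C3-O9 rise to double bonds, C4-C5 drops to a single bond and C3-N7 drops from a triple to a double bond. The reacting atoms form a ring of six atoms at the transition state. In the product the aryl ring stands on a saturated carbon next to a terminal vinyl group.

The forecaster reasoned that the cyanate group is a poor arrangement of its three atoms and that the shift should be easy for that reason. It thought that the aryl group on C5 would steady positive charge developing there as the oxygen leaves. The barrier was expected to lie below that of an all-carbon shift of the same kind. For the reaction energy, the forecaster argued that the gain from cyanate to isocyanate should outweigh the expected loss of conjugation between alkene and ring.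

A convention is needed before any energy is quoted: energies are given in electronic energy at ωB97M-V/def2-TZVP//B3LYP-D3(BJ)/def2-SVP in the gas phase, unless something else is named, and a barrier is counted from the reactant at its lowest located minimum. For the climb to the saddle point the calculation gives a barrier in electronic energy above the reactant at its lowest located minimum at ωB97M-V/def2-TZVP//B3LYP-D3(BJ)/def2-SVP in the gas phase that comes to 18.0 kcal/mol. On the height of this step, the blind forecast of 21.0 kcal/mol for the barrier in electronic energy above the reactant at its lowest located minimum at ωB97M-V/def2-TZVP//B3LYP-D3(BJ)/def2-SVP in the gas phase came out 3.0 kcal/mol too high. The product side is described by a reaction energy of -23.6 kcal/mol in electronic energy between the separate, relaxed molecules of the two sides at ωB97M-V/def2-TZVP//B3LYP-D3(BJ)/def2-SVP in the gas phase. The blind forecast of -20.0 kcal/mol for the reaction energy in electronic energy between the separate, relaxed molecules of the two sides at ωB97M-V/def2-TZVP//B3LYP-D3(BJ)/def2-SVP in the gas phase came out 3.6 kcal/mol too high.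

The starting point of the count can also be the end of the path itself, which yields a barrier in electronic energy above the minimum at the reactant end of the path at ωB97M-V/def2-TZVP//B3LYP-D3(BJ)/def2-SVP in the gas phase that comes to 18.0 kcal/mol. The remaining variable is the level of theory: keeping the structures of the saddle point and of the minima on both sides as B3LYP-D3(BJ)/def2-SVP gave them, the barrier in electronic energy above the reactant at its lowest located minimum in the gas phase is 12.9 kcal/mol at B3LYP-D3(BJ)/def2-SVP, 20.6 kcal/mol at M06-2X/def2-TZVP, 14.4 kcal/mol at PBE0-D3(BJ)/def2-TZVP and 18.0 kcal/mol at ωB97M-V/def2-TZVP. Against the geometry's own level, going from B3LYP-D3(BJ)/def2-SVP to M06-2X/def2-TZVP//B3LYP-D3(BJ)/def2-SVP, in electronic energy in the gas phase, raises the barrier, counted from the reactant at its lowest located minimum, by 7.7 kcal/mol. For the other hybrid functional, going from B3LYP-D3(BJ)/def2-SVP to PBE0-D3(BJ)/def2-TZVP//B3LYP-D3(BJ)/def2-SVP, in electronic energy in the gas phase, raises the barrier, counted from the reactant at its lowest located minimum, by 1.6 kcal/mol.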